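`CCC(=O)[C:1]1=[CH:7][O:2][C:6]1(C)C>>CCC(=O)[C:1]([CH:7]=[O:2])=[C:6](C)C`

`CC(=O)O[C:1]1=[CH:7][O:2][C:6]1(C)C>>CC(=O)O[C:1]([CH:7]=[O:2])=[C:6](C)C`

The two reactions drawn here belong to one class: read from left to right, each is a four-electron ring opening of a 2H-oxete.

What stays the same in the propanoyl member and the acetoxy member is the reacting core. Each reactant contains a four-membered ring of three carbons and one oxygen. Going round it, C1 is double-bonded to C7, C7 carries a hydrogen and is singly bonded to O2, O2 is singly bonded to C6, and C6, which bears two methyl groups, is singly bonded to C1. In both members O2-C6 breaks, and no bond forms between atoms that are unconnected in the reactant. In the same step C7-C1 drops to a single bond, while O2-C7 and C1-C6 each rise to a double bond. The one group that differs stands on C1: the propanoyl member has a propanoyl group joined through its carbonyl carbon, the acetoxy member an acetoxy group joined through its ester oxygen. C1 keeps the same three neighbours; it stands next to C6, the atom that parts from O2, and next to C7. Each product is an open chain: C1 holds the propanoyl or acetoxy group, an aldehyde group made of C7 and O2, and a double bond to C6, which keeps both methyl groups.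

Either member's barrier starts from the reactant at its lowest located minimum; one set of geometries, from the gas phase, serves both media; at 1.0 kcal/mol or less a gap counts as too close to call; every barrier below is an electronic energy at B3LYP-D3(BJ)/def2-SVP.

The barriers in the gas phase are 19.7 kcal/mol for the propanoyl member and 23.7 kcal/mol for the acetoxy member, a gap of 4.0 kcal/mol with the propanoyl member as the lower.

The propanoyl member comes to a barrier of 17.9 kcal/mol in a conductor-like polarizable continuum model of acetonitrile, the acetoxy member to one of 21.7 kcal/mol; between the two lies a gap of 3.8 kcal/mol, the propanoyl member being the lower.

The propanoyl member's barrier moves by -1.8 kcal/mol from the gas phase to the conductor-like model of acetonitrile, the acetoxy member's by -2.0 kcal/mol: the gap (the acetoxy member's barrier less the propanoyl member's) goes from +4.0 kcal/mol to +3.8 kcal/mol and so moves by 0.2 kcal/mol.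

Among 368 counted pairs that 264 reactions of the class form, the median size of a barrier's move is 1.8 kcal/mol, that of a gap's move 0.4 kcal/mol; 0.9 kcal/mol or less is the move of eight gaps in ten; among the 296 pairs with a called gap in the gas phase the order is the same in the conductor-like model of acetonitrile for 287, the other way round for none and too close to call for 9; the count takes in this pair too.

If a further pair of this class is in question, the estimate of the gap in the conductor-like model of acetonitrile is the gap in the gas phase, to within 0.9 kcal/mol in eight cases of ten; the barriers themselves move at least twice as far: 1.8 kcal/mol in the median against 0.4 kcal/mol; how true the continuum model is lies outside these numbers.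

With 0.2 kcal/mol, the move of this pair's gap lies within the allowance of 0.9 kcal/mol; the propanoyl member has the lower barrier in the gas phase and in the conductor-like model of acetonitrile alike: the order holds.

How often such an estimate holds was counted on some computed cases of the class; for further cases it may hold less often.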